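Good morning, everyone. Start with the drawing on the board: `FC(F)(F)C[C:6](CC(F)(F)F)=[O+:9][O-:3].C[SH:1]>>C[S:1][C:6](CC(F)(F)F)(CC(F)(F)F)[O:9][OH:3]`. Read the left side atom by atom. C6 carries two methylene groups, and each of these ends in a trifluoromethyl group. C6 is doubly bonded to O9, O9 bears a formal positive charge, and O9 is joined to O3, which bears a formal negative charge. The second partner is small: S1 holds a methyl group and H1, and nothing else.

Now read the right side. C6 has kept both methylene groups and holds S1 as well, which gives it four neighbours. O3 ends the chain and holds the former H1, and the two formal charges are gone. The methyl group is still on S1.

Now count what changes, as you can do with a pencil. Two bonds form, C6-S1 and O3-H1, and one breaks, S1-H1. C6-O9 drops to a single bond. Notice where the atoms go: S1 goes to C6, and H1 goes to O3, at the other end of the chain through O9.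

As drawn, from left to right, this step is an addition of the S-H bond of a single thiol molecule across a carbonyl oxide, computed in the gas phase.

Two conventions before any number. Unless something else is named, an energy here is an electronic energy at B3LYP-D3(BJ)/def2-SVP in the gas phase and a barrier is counted from the complex of the two partners. By bond order is meant the Wiberg bond order in the IAO basis, by charge the IAO charge.

You want three things from the path: where the transition state lies, how high it stands, and how the bonds move relative to one another. Put your finger on C6-S1, O3-H1 and S1-H1. 25% into the stretch of the path in which the bonds change, the electronic energy at B3LYP-D3(BJ)/def2-SVP in the gas phase stands at 3.3 kcal/mol above the complex of the two partners; C6-S1 is 2.71 Å long (bond order 0.20), O3-H1 is 1.77 Å long (0.12), S1-H1 is 1.39 Å long (0.85).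

Where does the transition state lie? The transition state comes at 38% of the stretch of the path in which the bonds change. And how high does it stand? The climb comes out as a 3.8 kcal/mol barrier at B3LYP-D3(BJ)/def2-SVP in the gas phase, in electronic energy, above the complex of the two partners. Beside it stands a 6.3 kcal/mol barrier at ωB97M-V/def2-TZVP//B3LYP-D3(BJ)/def2-SVP in the gas phase, in electronic energy, above the complex of the two partners.

How far have the three bonds come at that point? At the transition state the three forming and breaking bonds stand, on average, at 26% of their change in bond order; under 40% counts as early and over 60% as late, so it is early; the per cent of the stretch measures something else, the place on the way. Do O3-H1 and S1-H1 change one after the other, or together? Along the path O3-H1 and S1-H1 change together. And where does C6-S1 reach the middle of its change? C6-S1 reaches half of its change at 45% of the stretch of the path in which the bonds change. The path has a single stage.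

Now read H1 on both sides, through O3-H1 and S1-H1, and take C6-S1 as well. 50% into the stretch of the path in which the bonds change, the electronic energy at B3LYP-D3(BJ)/def2-SVP in the gas phase stands at 3.7 kcal/mol below the complex of the two partners; C6-S1 is 2.53 Å long (bond order 0.57), O3-H1 is 1.08 Å long (0.62), S1-H1 is 1.84 Å long (0.30). From the point at 50% of that stretch the energy has 27.7 kcal/mol yet to fall to the minimum at the product end of the path. The calculation gives a reaction energy of -31.4 kcal/mol at B3LYP-D3(BJ)/def2-SVP in the gas phase, in electronic energy, between the minima at the two ends of the path.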